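A: Start with what the forecaster could see. It had the two drawn structures, `[C-:2]#[N+:6][CH2:4]/N=C/C(C)C` and `CC(C)/C=N/CC#N`, the list of bonds that change, the level and the medium. It saw no energy, no distance and no geometry from the calculation.

B: And the drawing alone says what?

A: The methylene carbon C4 is bonded to the isocyanide nitrogen N6 on the left and to the carbon C2 on the right. C4-N6 breaks and C4-C2 forms. The three reacting atoms make a three-membered ring at the saddle point. The imine and the isopropyl group keep their connectivity.

B: How did the forecaster get from there to a geometry?

A: The forecaster pictured C4 bridging C2 and N6 through two stretched partial bonds. It reasoned that the two distances should be nearly equal, and it expected the forming bond to be slightly the longer one. The forecaster concluded that such a bridged arrangement would be a central transition state.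

B: And the height of the climb?

A: The forecaster reasoned that a plain alkyl shift of this kind should be costly, because the migrating carbon would have to detach partly from nitrogen. It expected positive character on C4 and negative character on the cyanide unit. The forecaster thought that the lone pair of the neighbouring imine nitrogen could donate into C4, so that the barrier should be reduced somewhat.

B: Now the calculation. Which distances does the saddle point have?

A: The calculation gives 2.00 Å for C4-C2 and 2.04 Å for C4-N6 at the transition state. For reference it gives C4-N6 measuring 1.43 Å at the reactant end of the path, and C4-C2 measuring 1.48 Å at the product end of the path.

B: How far has each bond changed there?

A: A convention to begin with: charges are IAO charges and bond orders are Wiberg bond orders in the IAO basis, at B3LYP-D3(BJ)/def2-SVP. By that measure C4-N6 has made 69% of its change in bond order at the transition state, while C4-C2 has made 37% of its change in bond order. As an overall figure, on average the two forming and breaking bonds stand at 53% of their change in bond order.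

B: What about the charges on the cyanide unit?

A: The calculation finds N6 with a charge of -0.14 e at the reactant end of the path and N6 with a charge of -0.27 e at the transition state. For the migrating carbon it finds C4 with a charge of -0.04 e at the reactant end of the path and C4 with a charge of -0.02 e at the transition state.

B: Then the energy.

A: The convention is this: what follows is electronic energy at M06-2X/def2-TZVP on geometries from B3LYP-D3(BJ)/def2-SVP in the gas phase wherever nothing else is named, with each barrier counted from the minimum at the reactant end of the path. The calculation gives a barrier of 36.0 kcal/mol in electronic energy above the minimum at the reactant end of the path at M06-2X/def2-TZVP//B3LYP-D3(BJ)/def2-SVP in the gas phase. Across the whole step it gives a reaction energy of -17.5 kcal/mol in electronic energy between the minima at the two ends of the path at M06-2X/def2-TZVP//B3LYP-D3(BJ)/def2-SVP in the gas phase.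

B: Go through the items one at a time. The barrier?

A: On the barrier: the blind forecast of 37.0 kcal/mol for the barrier in electronic energy above the minimum at the reactant end of the path at M06-2X/def2-TZVP//B3LYP-D3(BJ)/def2-SVP in the gas phase came out 1.0 kcal/mol too high, which counts as a hit.

B: The position of the saddle point?

A: On the position: the blind forecast that the transition state would be central holds: the transition state is central.

B: The forming bond?

A: On C4-C2: the blind forecast of 1.85 Å for C4-C2 at the transition state came out 0.15 Å too short, which counts as a hit.

B: And the breaking bond?

A: On C4-N6: the forecast of 1.80 Å for C4-N6 came out 0.24 Å too short.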